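Every bond survives this step, and the drawing at the start is the drawing at the end, with each ring and each substituent still in its place. That is where my answer to your one-line question begins. Each shows a turn around the bond linking two aromatic rings, through the plane. All the figures I give you come from one place. The neural network potential OrbMol v2 supplied both geometries and energies.

Begin with `Oc1ccc2c(c1)o[c:3]([C:1](F)(F)F)[c:6](-[c:2]1[cH:4]ccc[c:8]1[CH3:5])[c:7]2=[O:9]`, case A. A benzene ring with a hydroxyl group is fused to a six-membered ring that holds an oxygen atom and a carbonyl at C7, and a methyl-bearing benzene ring hangs from C6 through the bond to C2. Around C2-C6 of case A, C8 bears a methyl group, C4 bears a hydrogen, C3 bears a trifluoromethyl group and C7 bears a carbonyl oxygen. In the flat form of case A C8 lines up with C7, and C4 with C3. A turn about C3-C1 of case A comes with the motion. The angle between the two ring planes of case A goes from about 75° at the start to 4° at the transition state and to about 70° at the end. On the edge where C8 of case A faces C7, the closest contact at the transition state is H5···O9 at 2.25 Å.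

Now take `COC(=O)/C=C/c1cccc(N(Cc2c[cH:12][c:13](-[c:11]3[cH:10]cc(N(C)C)c[c:17]3[CH3:14])[c:16](C#N)c2)C(=O)C2CCCCC2)c1`, case B. Here two benzene rings meet at C11-C13. The ring of C11 carries a dimethylamino group, and the ring of C13 carries a methylene link to an amide nitrogen, which in turn holds a cyclohexyl carbonyl group and a benzene ring with an unsaturated methyl ester. Around C11-C13 of case B, C10 bears a hydrogen, C17 bears a methyl group, C12 bears a hydrogen and C16 bears a cyano group. At the saddle point C17 of case B faces C12 and C10 faces C16. The twist about C11-C13 of case B reads 1° at the saddle, against about 60° at the start and about 70° at the end. At the transition state, where C17 of case B meets C12, H14···H12 is down to 1.90 Å.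

Last comes `O=c1c2c(F)cc(F)cc2[nH:23][c:24](-[c:21]2[c:19](F)cc(-n3cccc3)c[cH:25]2)[c:22]1[CH3:18]`, case C. A six-membered ring with N23 and a ring carbonyl is fused to a benzene ring with a pair of fluorine atoms, and C24 of that ring joins C21 of a third ring, which carries a pyrrole ring through its nitrogen. Of the four atoms beside the axis of case C, C22 bears a methyl group, N23 bears a hydrogen, C19 bears a fluorine and C25 bears a hydrogen. Going through the plane brings C22 of case C past C25 and N23 past C19. At the saddle point the twist of one ring against the other of case C comes to 0°; it is about 55° at the start and about 55° at the end. On the edge where C22 of case C faces C25, the closest contact at the saddle point is H18···H25 at 1.95 Å.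

How do the three barriers rank? Let us read them one at a time. Counting starts at the starting minimum, in gas-phase electronic energy. The list opens with a climb of 25.8 kcal/mol to the saddle point for case A. After it stand a 13.1 kcal/mol barrier for case B and a saddle point 7.9 kcal/mol above the start for case C. Each barrier comes from one starting conformer only. The end of case A lies at 0.0 kcal/mol against the start, which counts as level. The end of case B lies at 0.5 kcal/mol against the start, which counts as level. One saddle point was computed per molecule, and more may exist. The end minus the start of case C comes to 0.1 kcal/mol, and the two count as level. The barriers rise in the order case C, case B, case A. Keep one caution beside that ranking. These molecules differ in more than the groups next to the axis. One last word about the energies themselves. The potential approximates ωB97M-V with def2-TZVPD.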